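I write the step down and read it: `Clc1cccc([C:7]([CH2:4][C:9](=[O:1])[O-:3])=[O:2])c1>>[O:1]=[C:9]=[O:3].Clc1cccc([C:7](=[CH2:4])[O-:2])c1`

Bonds come next. C9-C4 breaks. One bond breaks and none forms. C4-C7 rises to a double bond. C7-O2 drops to a single bond. O3-C9 rises to a double bond. O1-C9 is drawn double on both sides.

The step drawn here, read from left to right, is a loss of carbon dioxide from a beta-keto carboxylate.

I go through the left side atom by atom. C9 is the carboxylate carbon. It carries O1 and O3, and O3 bears the negative charge as drawn. C9 is joined to C4, a methylene carbon. C4 is joined to C7, the ketone carbon. C7 bears O2 and a ring of six carbons. That ring also holds a chlorine, meta to the ring carbon joined to C7. I commit to that reading.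

Now the right side. `[O:1]=[C:9]=[O:3]` holds C9, O1 and O3. `[CH2:4]=[C:7]([O-:2])c1cccc(Cl)c1` holds C4, C7, O2 and the chlorinated ring. C4 is now a terminal methylene carbon, double bonded to C7. The negative charge stands on O2. So the charge sits on a different oxygen on each side of the arrow, and the two oxygens belong to different ends of the left-hand chain.

That settles the drawing. Now I follow the path, and I fix my terms for it: here the level is B3LYP-D3(BJ)/ma-def2-SVP (with p functions on hydrogen) in a conductor-like polarizable continuum model of water, energies are told in electronic energy and a barrier is measured from the minimum at the reactant end of the path, save where something else is named; the geometries were optimised in that medium too. For the bonds I fix one further term: by bond order is meant the Wiberg bond order in the IAO basis.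

I start with C9-C4, the bond that breaks. At 27% of the stretch of the path in which the bonds change, the electronic energy at B3LYP-D3(BJ)/ma-def2-SVP (with p functions on hydrogen) in a conductor-like polarizable continuum model of water is 11.9 kcal/mol above the minimum at the reactant end of the path, with C9-C4 at 1.90 Å (bond order 0.65).

Where does C9-C4 reach the midpoint of its change? C9-C4 has made half of its change by 46% of the stretch of the path in which the bonds change.

Where does the transition state lie? The transition state is reached at 77% of that stretch.

How far has the bond change come there? Judged by how far the bond change has come at the transition state, 84% (under 40% early, over 60% late), the transition state is late; the per cent of the stretch says where it lies on the way, which is another measure.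

How high is the transition state? The climb to it comes out as a barrier of 23.3 kcal/mol in electronic energy above the minimum at the reactant end of the path at B3LYP-D3(BJ)/ma-def2-SVP (with p functions on hydrogen) in a conductor-like polarizable continuum model of water. Beside that stands a barrier of 23.1 kcal/mol in electronic energy above the minimum at the reactant end of the path at ωB97M-V/def2-TZVP//B3LYP-D3(BJ)/ma-def2-SVP (with p functions on hydrogen) in a conductor-like polarizable continuum model of water.

Along the path the bonds change in one stage.

I return to C9-C4 and look at it once again, at the far side of the transition state. At 99% of the stretch of the path in which the bonds change, the electronic energy at B3LYP-D3(BJ)/ma-def2-SVP (with p functions on hydrogen) in a conductor-like polarizable continuum model of water is 22.6 kcal/mol above the minimum at the reactant end of the path, with C9-C4 at 2.75 Å (bond order 0.05). The step as a whole carries a reaction energy of 21.4 kcal/mol in electronic energy between the minima at the two ends of the path at B3LYP-D3(BJ)/ma-def2-SVP (with p functions on hydrogen) in a conductor-like polarizable continuum model of water.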